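`C[C:3](C)=[NH:4].N[CH:2]=[CH2:5]`

Two methyl groups sit on C3 and an amino group sits on C2, and you can read both straight off the reaction as drawn: `C[C:3](C)=[NH:4].N[CH:2]=[CH2:5]>>C[C:3]1(C)[NH:4][CH:2](N)[CH2:5]1`. A carbon-carbon bond forms, a carbon-nitrogen bond forms, a carbon-carbon double bond becomes a single bond and a carbon-nitrogen double bond becomes a single bond: this step and the other members of its class, steps that start from two molecules, taken from a public data set and computed anew, share this pattern of bonds. Of a structure only the changing bonds, and which of them have an atom in common, decide on membership; 10 non-hydrogen atoms is the largest member's size.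

What are you looking at? One molecule is an imine: C3 carries a double bond to N4, and N4 bears one hydrogen. The other is an enamine: C2 carries a double bond to C5, C2 bears one hydrogen beside its amino group, and C5 is a methylene end with two hydrogens. Which atoms meet? C5 of the enamine joins C3 of the imine, so the C3-C5 bond forms, and N4 joins C2, so the N4-C2 bond forms. And the two double bonds? C3-N4 drops to a single bond, and C2-C5 drops to a single bond. At the saddle point the reacting atoms form a ring of four atoms. What does the product have that the reactants lack? It has a four-membered ring of three carbons and one nitrogen. In that ring C3 is a carbon with no hydrogen, N4 bears one hydrogen, C2 bears the amino group and one hydrogen, and C5 is a methylene group.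

On geometries from B3LYP-D3(BJ)/def2-SVP throughout: electronic energies in the gas phase, with barriers from the separated molecules. This step's barrier is 56.7 kcal/mol at B3LYP/def2-SVP and 50.0 kcal/mol at B3LYP-D3(BJ)/def2-SVP: it moves by -6.7 kcal/mol. That move has a median of -7.2 kcal/mol in its class (85 steps computed alike) and runs from -8.4 kcal/mol to -5.9 kcal/mol in eight of ten: this step lies inside that span. What carries over to a next step computed alike is the barrier at B3LYP/def2-SVP plus the class's median, with an allowance of 1.3 kcal/mol, as an estimate of the barrier at B3LYP-D3(BJ)/def2-SVP: the sum lay that near in eight of ten or more of the steps counted. Taken as it is, this step's barrier at B3LYP/def2-SVP misses the one at B3LYP-D3(BJ)/def2-SVP by 6.7 kcal/mol; the sum with the median, 49.5 kcal/mol, is 0.5 kcal/mol off, within the allowance. This step is one of the 85 steps counted.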